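Start with the frontier orbitals of the two molecules in `C[C:4](C#N)=[N+:1]=[N-:2].c1coc([C:5]#[N:9])n1>>C[C@:4]1(C#N)[N:1]=[N:2][N:9]=[C:5]1c1ncco1`. Here partner A is `C[C:4](C#N)=[N+:1]=[N-:2]`, which bears N1, N2 and C4, and partner B is `[N:9]#[C:5]c1ncco1`, which bears C5 and N9. The calculation places the HOMO of partner A at -6.7 eV at B3LYP-D3(BJ)/def2-SVP and the LUMO of partner A at -2.4 eV at B3LYP-D3(BJ)/def2-SVP. Its counterparts on the other molecule are the HOMO of partner B at -7.7 eV at B3LYP-D3(BJ)/def2-SVP and the LUMO of partner B at -2.0 eV at B3LYP-D3(BJ)/def2-SVP.

Which pairing of a filled and an empty orbital lies nearer in energy? The gap from the HOMO of partner B to the LUMO of partner A at B3LYP-D3(BJ)/def2-SVP, 5.3 eV, is larger than the gap from the HOMO of partner A to the LUMO of partner B at B3LYP-D3(BJ)/def2-SVP, 4.7 eV.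

As drawn, from left to right, this step is a 1,3-dipolar cycloaddition of a diazo compound to a cyano group.

What has to change in the drawn structures? Two bonds form, C4-C5 and N2-N9, and a ring of five atoms closes through C4, N1, N2, N9 and C5. C4-N1 drops to a single bond. The triple bond C5-N9 of the cyano group on partner B is drawn double in the product. C4 carries a methyl group and a cyano group, and C5 is attached to the oxazole ring. Both of these substituents stay in place in the product.

How long are the new bonds at the saddle point? The optimised structure has C4-C5 at 2.02 Å and N2-N9 at 2.21 Å at the transition state. The path ends with a C4-C5 distance of 1.52 Å at the product end of the path and an N2-N9 distance of 1.45 Å.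

How far has each bond changed there? For this question, the bond orders are of Wiberg's kind, in the IAO basis and the charges are IAO charges, at B3LYP-D3(BJ)/def2-SVP. The new bonds show that the bond order of C4-C5 at the transition state, 0.42, is larger than that of N2-N9, 0.30. In terms of progress, C4-C5 stands at 44% of its change in bond order at the transition state, and N2-N9 stands at 29% of its change in bond order. Across the pair, the two forming bonds have made 37% of their change in bond order on average, with a synchronicity of 0.80 at the transition state.

And the bonds already present in the partners? The same structure carries a C4-N1 bond order of 1.10 at the transition state, a C5-N9 bond order of 2.40 and an N1-N2 bond order of 2.39.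

Where does this point lie between reactants and product? In the calculation, the saddle point is early, and the path has a single stage.

Which partner gives electrons on the way there? Partner A has given up 0.18 e of charge at the transition state, and partner B has taken up 0.18 e of charge at the transition state.

How high is the climb? Energies now come in, and the setting, unless another is named: electronic energy, B3LYP-D3(BJ)/def2-TZVP//B3LYP-D3(BJ)/def2-SVP, the gas phase, with a barrier measured from the separated molecules. The calculation arrives at a barrier that comes to 17.2 kcal/mol above the separated molecules, in electronic energy at B3LYP-D3(BJ)/def2-TZVP//B3LYP-D3(BJ)/def2-SVP in the gas phase.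

What does it cost to bend each partner into shape? The electronic distortion energy of partner A at B3LYP-D3(BJ)/def2-SVP in the gas phase, 23.5 kcal/mol, is larger than that of partner B, 13.8 kcal/mol. Set against that cost stands an electronic interaction energy of -22.8 kcal/mol between the two distorted partners at the transition state at B3LYP-D3(BJ)/def2-SVP in the gas phase.

Where does the step end? The ring closes with a -7.2 kcal/mol reaction energy between the separate, relaxed molecules of the two sides, in electronic energy at B3LYP-D3(BJ)/def2-TZVP//B3LYP-D3(BJ)/def2-SVP in the gas phase. On the same geometries the more reliable ωB97M-V/def2-TZVP gives this step a reaction energy of -15.4 kcal/mol.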